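`FC(F)(F)c1ccc([C:9](=[O:1])/[CH:7]=[C:8](/C(F)(F)F)[O:6][SiH3:3])cc1`

Which bonds change in this step, and what barrier belongs to it? A trifluoromethyl group sits on C8 and an aryl ring sits on C9 in the reaction `FC(F)(F)c1ccc([C:9](=[O:1])/[CH:7]=[C:8](/C(F)(F)F)[O:6][SiH3:3])cc1>>FC(F)(F)c1ccc(/[C:9]([O:1][SiH3:3])=[CH:7]/[C:8](C(F)(F)F)=[O:6])cc1`. As drawn, from left to right, this step is a 1,5-shift of a silyl group between the two oxygens of a silyl enol ether of a 1,3-dicarbonyl compound. The aryl ring is a benzene ring that bears a second trifluoromethyl group para to C9. In the reactant, C9 is the carbon of a ketone: it holds a double bond to O1 and a single bond to C7. C7 carries one hydrogen and a double bond to C8. C8 holds its trifluoromethyl group and a single bond to O6, and O6 bears the silyl group, in which Si3 carries three hydrogens. As drawn, C9 and O6 stand on the same side of the double bond between C7 and C8. Five atoms make up the chain that joins the two oxygens: O1, C9, C7, C8 and O6. Si3 is bonded to O6 at one end of that chain, and O1 at the other end bears no silicon. Both structures are neutral, with no formal charge on any atom. Between the two drawn structures, one bond forms and one breaks: O1-Si3 forms and O6-Si3 breaks. Within the chain, C9-C7 rises to a double bond and C8-O6 rises to a double bond, while O1-C9 drops to a single bond and C7-C8 drops to a single bond. The aryl ring, the hydrogen on C7 and the trifluoromethyl group on C8 stay where they are drawn, and Si3 keeps its three hydrogens. The product is a trifluoromethyl ketone at C8, and its silyl enol ether oxygen is O1, on the carbon that bears the aryl ring. In this class one molecule passes through the saddle point; level, geometries and harmonic frequencies: B3LYP-D3(BJ)/def2-SVP; an ideal gas, 298.15 K, 1 atm; barriers count from the reactant at its lowest located minimum. The Gibbs free energy of activation is the electronic barrier plus the changes in zero-point energy and thermal enthalpy, plus the entropy term, which is minus the temperature times the change in entropy. In electronic energy 6.4 kcal/mol, in free energy 7.2 kcal/mol: this reaction's correction comes to +0.8 kcal/mol. The entropy term alone comes to +1.5 kcal/mol: a single molecule keeps its translation and nearly all its rotation on the way to the saddle point. 106 reactions of the class are counted: their median correction is +1.2 kcal/mol, and four of five run from +0.4 kcal/mol to +2.2 kcal/mol; here it lies inside that range. Among these reactions a correction of +1.2 kcal/mol brought the electronic barrier to the one in free energy, within a margin of 1.0 kcal/mol, in at least four cases in five. This reaction's own sum, 7.6 kcal/mol, misses the computed 7.2 kcal/mol by 0.4 kcal/mol: inside the margin.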